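Start with what you can read off the drawings. A sulfine, `CC(C)/C=[S+]/[O-]`, meets a terminal alkyne, and you have two alkynes to compare: `C#CCOC(=O)OC` and `C#CCCC(=O)OC`. Here are the two reactions with their labels: `CC(C)/[CH:9]=[S+:7]/[O-:6].COC(=O)OC[C:5]#[CH:8]>>COC(=O)OC[C:5]1=[CH:8][O:6][S:7][C@H:9]1C(C)C` and `CC(C)/[CH:9]=[S+:7]/[O-:6].COC(=O)CC[C:5]#[CH:8]>>COC(=O)CC[C:5]1=[CH:8][O:6][S:7][C@@H:9]1C(C)C`.

Which bonds must form? C9-C5 and O6-C8 form, and the atoms C5, C8, O6, S7 and C9 close a ring of five atoms. C5 is the internal alkyne carbon, C8 is the terminal one, and C9 bears the isopropyl group. In both alkynes C5 carries a methylene, and that is where you should look. In the methoxycarbonyloxy member this methylene is bound to an oxygen of the group. In the (methoxycarbonyl)methyl member it is bound to a second methylene that carries the ester. So the group that changes stands on the methylene next to C5, and on no reacting atom itself.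

What would you expect from the structures alone? The forecaster reasoned that the addition would go best with an electron-poor alkyne and a positively polarised C5. The forecaster expected the oxygen of the methoxycarbonyloxy group to draw electron density from the alkyne through the short saturated link. It thought the plain alkyl link of the other member would release electrons mildly and leave that alkyne less activated. The forecaster concluded that the methoxycarbonyloxy member would have the lower barrier, and it guessed the size of the gap as well.

Barriers are counted from the separated molecules; unless something else is named they are given in electronic energy, in the gas phase, at ωB97M-V/def2-TZVP//B3LYP-D3(BJ)/def2-SVP. The blind forecast that the methoxycarbonyloxy member would have the lower barrier holds: the barrier in electronic energy above the separated molecules at ωB97M-V/def2-TZVP//B3LYP-D3(BJ)/def2-SVP in the gas phase for the methoxycarbonyloxy member, 21.1 kcal/mol, is lower than that for the (methoxycarbonyl)methyl member, 23.0 kcal/mol. As for the gap, the blind forecast of 1.2 kcal/mol for the gap by which the methoxycarbonyloxy member would lie below the other, both barriers taken in electronic energy above the separated molecules at ωB97M-V/def2-TZVP//B3LYP-D3(BJ)/def2-SVP in the gas phase, came out 0.7 kcal/mol too small, which counts as a hit. Across the pair, the barrier in electronic energy above the separated molecules at ωB97M-V/def2-TZVP//B3LYP-D3(BJ)/def2-SVP in the gas phase of the methoxycarbonyloxy member lies 1.9 kcal/mol below that of the (methoxycarbonyl)methyl member.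

Now go to the transition states, with a word on the measure: by bond order is meant the Wiberg bond order in the IAO basis, at B3LYP-D3(BJ)/def2-SVP. You ask about C9-C5, the bond that reaches the alkyne carbon carrying the methylene, and then about O6-C8 at the terminal carbon. How far has each come? At the transition state of the methoxycarbonyloxy member, C9-C5 and O6-C8 are about equally far along, and C9-C5 and O6-C8 are about equally far along at the transition state of the (methoxycarbonyl)methyl member. Setting the two members side by side, the two members are about the same in the mean share of their change in bond order that the two forming bonds have made, the share of its change in bond order that C9-C5 has made, the share of its change in bond order that O6-C8 has made and the synchronicity, all at the transition state.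

Where on the path does this point lie? The transition state is early in both members.

And where does each step end? The reaction energy in electronic energy between the separate, relaxed molecules of the two sides at ωB97M-V/def2-TZVP//B3LYP-D3(BJ)/def2-SVP in the gas phase for the methoxycarbonyloxy member, -56.6 kcal/mol, is lower than that for the (methoxycarbonyl)methyl member, -52.6 kcal/mol.

Now set a second pair of barriers beside the first: the barrier in electronic energy above the separated molecules at B3LYP-D3(BJ)/def2-SVP in the gas phase for the methoxycarbonyloxy member, 9.7 kcal/mol, is lower than that for the (methoxycarbonyl)methyl member, 12.2 kcal/mol.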